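The step under discussion is `C[C:6]1(C)[C:1](=O)[O:2][C@H:8]1C1CCC1>>C[C:6](C)=[CH:8]C1CCC1.O=[C:1]=[O:2]`. In the reactant, C6 carries two methyl groups, C8 carries a hydrogen and a cyclobutyl group, and C1 carries the carbonyl oxygen; O2 links C1 to C8, and C6 is bonded to both C1 and C8, so that these four atoms make up a four-membered ring. As drawn, from left to right, this step is a loss of carbon dioxide from a beta-lactone ([2+2] cycloreversion to an alkene). Two bonds of that ring break, C6-C1 and C8-O2. C6-C8 rises to a double bond in the alkene on the right, and O2-C1 rises to a double bond in carbon dioxide. The two methyl groups stay on C6, and the hydrogen and the cyclobutyl group stay on C8, so these groups end up on the two carbons of the new double bond.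

The saddle point of this step and the minima on both sides were optimised at B3LYP-D3(BJ)/def2-SVP, and every other level named below is a single point on those geometries. How high does the saddle point lie above the reactant? What reaction energy belongs to the two sides? And how far do these numbers differ from one level to the next? The discussion concerns this one saddle point and the two sides joined to it, nothing beyond them.

Energies are given in electronic energy at B3LYP-D3(BJ)/def2-SVP in the gas phase, unless something else is named, and a barrier is counted from the reactant at its lowest located minimum. The calculation places the saddle point at a barrier of 35.5 kcal/mol in electronic energy above the reactant at its lowest located minimum at B3LYP-D3(BJ)/def2-SVP in the gas phase. The balance of the step is a reaction energy in electronic energy between the separate, relaxed molecules of the two sides at B3LYP-D3(BJ)/def2-SVP in the gas phase that comes to -8.3 kcal/mol.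

The first single point uses B3LYP-D3(BJ)/6-31G(d), a change of basis set alone. The step there has a barrier of 34.8 kcal/mol in electronic energy above the reactant at its lowest located minimum at B3LYP-D3(BJ)/6-31G(d)//B3LYP-D3(BJ)/def2-SVP in the gas phase. For the two sides, the same single points yield a reaction energy in electronic energy between the separate, relaxed molecules of the two sides at B3LYP-D3(BJ)/6-31G(d)//B3LYP-D3(BJ)/def2-SVP in the gas phase that comes to -6.9 kcal/mol. In electronic energy in the gas phase, the change from B3LYP-D3(BJ)/def2-SVP to B3LYP-D3(BJ)/6-31G(d)//B3LYP-D3(BJ)/def2-SVP moves the barrier, counted from the reactant at its lowest located minimum, by 0.7 kcal/mol, which counts as about the same.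

A change of functional on the original basis set comes with PBE0-D3(BJ)/def2-SVP. This level of the comparison returns a barrier of 40.2 kcal/mol in electronic energy above the reactant at its lowest located minimum at PBE0-D3(BJ)/def2-SVP//B3LYP-D3(BJ)/def2-SVP in the gas phase. Its balance for the step is a reaction energy in electronic energy between the separate, relaxed molecules of the two sides at PBE0-D3(BJ)/def2-SVP//B3LYP-D3(BJ)/def2-SVP in the gas phase that comes to -1.9 kcal/mol. In electronic energy in the gas phase, the change from B3LYP-D3(BJ)/def2-SVP to PBE0-D3(BJ)/def2-SVP//B3LYP-D3(BJ)/def2-SVP raises the barrier, counted from the reactant at its lowest located minimum, by 4.7 kcal/mol.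

The remaining single points yield a barrier of 40.4 kcal/mol in electronic energy above the reactant at its lowest located minimum at ωB97X-D/def2-TZVP//B3LYP-D3(BJ)/def2-SVP in the gas phase. The two sides are then separated by a reaction energy in electronic energy between the separate, relaxed molecules of the two sides at ωB97X-D/def2-TZVP//B3LYP-D3(BJ)/def2-SVP in the gas phase that comes to -8.8 kcal/mol. In electronic energy in the gas phase, the change from B3LYP-D3(BJ)/def2-SVP to ωB97X-D/def2-TZVP//B3LYP-D3(BJ)/def2-SVP raises the barrier, counted from the reactant at its lowest located minimum, by 4.9 kcal/mol.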